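In `C[c:3]1[n:4][n:2](-c2ccccc2)[c:6](=O)[o:7]1>>C[C:3]#[N+:4][N-:2]c1ccccc1.O=[C:6]=[O:7]`, a methyl group sits on C3, a phenyl group sits on N2, and a carbonyl oxygen sits on C6. The step drawn here, read from left to right, is a loss of carbon dioxide from a 1,3,4-oxadiazol-2(3H)-one to a nitrile imine. The reactant is one molecule built on a five-membered heterocycle with two nitrogen atoms, one oxygen atom and two carbon atoms in the ring. Around this heterocycle the atoms run C3, N4, N2, C6, O7 and back to C3. C3 is bonded to N4, to O7 and to the methyl carbon. N2 is bonded to N4, to C6 and to a carbon of the phenyl group. C6 is bonded to N2, to O7 and to the carbonyl oxygen, which stands outside the heterocycle. Written with localised bonds, the heterocycle has a double bond at C3-N4 and single bonds at N4-N2, N2-C6, C6-O7 and C3-O7. Two bonds of the heterocycle break: C3-O7 breaks and N2-C6 breaks. These two breaks divide the heterocycle into two fragments, one holding C3, N4 and N2 with the methyl and phenyl groups, the other holding C6, O7 and the carbonyl oxygen. In the same step, C3-N4 rises to a triple bond and C6-O7 rises to a double bond. The bond between N4 and N2 is drawn single on both sides of the reaction. The bonds to the methyl and phenyl groups stay in place as drawn. The new molecule `C[C:3]#[N+:4][N-:2]c1ccccc1` is an open chain: C3 bears the methyl group and a triple bond to N4, N4 carries a positive formal charge, and N2, bonded to N4 and the phenyl group alone, carries a negative formal charge. In the second product, `O=[C:6]=[O:7]`, C6 bears two double bonds, one to O7 and one to the former carbonyl oxygen. Both barriers count from the reactant at its lowest located minimum, at B3LYP-D3(BJ)/def2-SVP, with geometries and harmonic frequencies of that level, as an ideal gas at 298.15 K and 1 atm; in this class one molecule passes through the saddle point. Added here are the changes in zero-point energy and thermal enthalpy and the entropy term, which is minus the temperature times the change in entropy. A correction of -6.0 kcal/mol leads from 54.3 kcal/mol in electronic energy to 48.3 kcal/mol in free energy. By itself the entropy term is -3.3 kcal/mol: on one molecule's way to the saddle point, translation and nearly all rotation stay as they were. Over 83 counted reactions of the class: a median of -5.0 kcal/mol, -5.7 kcal/mol to -4.2 kcal/mol for four in five; here it lies under that range. For a further reaction of the class: its electronic barrier less 5.0 kcal/mol, margin 0.8 kcal/mol: enough in at least four of five counted reactions. Here: 49.3 kcal/mol with the median correction, 48.3 kcal/mol by the calculation: 1.0 kcal/mol apart, outside the margin.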